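Start with the groups on the reacting atoms. In `c1coc([C:9]#[CH:7])n1` the alkyne carbon C9 sits directly on the oxazole ring, at the ring carbon between its oxygen and its nitrogen, and C7 is the terminal alkyne carbon with one hydrogen. In `C[S:5][OH:1]`, S5 bears a methyl group and O1, and O1 bears H1. The product as drawn is `C[S@:5](/[CH:7]=[CH:9]/c1ncco1)=[O:1]`. As drawn, from left to right, this step is a syn addition of a sulfenic acid to an alkyne over five centres, giving the vinyl sulfoxide. The O1-H1 bond breaks. H1 ends up on the ring-bearing carbon in the new C9-H1 bond, and S5 joins the terminal carbon in the new C7-S5 bond. C9-C7 is drawn double in the product where the alkyne had a triple bond, with S5 and the oxazole ring trans across it and H1 cis to S5. The sulfur-oxygen bond is now drawn double as well, and C7 and C9 each carry one hydrogen. The geometries come from B3LYP-D3(BJ)/def2-SVP; the barriers, electronic energies in the gas phase, count from the separated molecules. 5.2 kcal/mol at B3LYP-D3(BJ)/def2-SVP, 10.5 kcal/mol at ωB97M-V/def2-TZVP: this step's barrier moves by +5.3 kcal/mol between the two. The moves of 338 steps computed alike in its class have the median +6.1 kcal/mol; eight of ten of those steps lie between +5.4 kcal/mol and +6.8 kcal/mol: this step lies under the lower end of that span. For a next step of this class computed alike, add the class's median to its barrier at B3LYP-D3(BJ)/def2-SVP and allow 0.7 kcal/mol either way for the barrier at ωB97M-V/def2-TZVP: among the steps counted the allowance covered eight of ten or more. Left as they are, this step's two barriers are 5.3 kcal/mol apart; once the median is added the distance is 0.8 kcal/mol (the sum: 11.3 kcal/mol): outside the allowance. This step belongs to the 338 steps counted.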